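Bonds to make and break in `CC(C)[C@@H:7](C(=O)N(C)C)[C:5](=O)[N:2]=[N+:8]=[N-:6]>>CC(C)[C@@H:7](C(=O)N(C)C)[N:2]=[C:5]=O.[N:8]#[N:6]`: C7-N2 forms, C7-C5 breaks and N2-N8 breaks. That is one new bond and two lost ones, and the drawn structures add two bonds whose order differs across the arrow. C5-N2 is single in the acyl azide and double in the isocyanate. N8-N6 is double in the azide chain and triple in the dinitrogen on the right.

Now atom by atom. C7 is the stereocentre: it carries a hydrogen, the isopropyl group, the carbonyl carbon of the dimethylamide group, and C5. Three of those four substituents are identical on both sides of the arrow. The fourth is C5 on the left and N2 on the right, and the stereocentre is written with the same sense on both sides, N2 in the place of C5.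

C5 has three neighbours in the reactant: C7, its oxygen and N2. In the isocyanate it has two, its oxygen and N2, and the carbon-oxygen double bond is drawn on both sides. N2 has two neighbours on each side, but they differ: C5 and N8 on the left, C5 and C7 on the right. N8 bears the formal plus charge and N6 the formal minus charge in the reactant. Neither charge is drawn in the products, where N8 and N6 stand as a separate molecule with nothing else attached.

The bookkeeping balances: nothing comes in from outside, no hydrogen moves, and every atom of the reactant is found in one of the two products. So one molecule becomes two: C7 migrates from C5 to N2, and the end of the azide chain departs as dinitrogen. How high is the saddle point between the two sides?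

Each number in a solvent rests on single points at the gas-phase geometries, in electronic energy at B3LYP-D3(BJ)/def2-SVP, and is set against the gas phase; the barrier is counted from the minimum at the reactant end of the path; up to 0.5 kcal/mol counts as about the same. For the step as drawn, the calculation gives a barrier of 36.8 kcal/mol in the gas phase. The conductor-like model lowers the barrier by 0.6 kcal/mol in acetonitrile and lowers it by 0.4 kcal/mol in toluene: the second counts as about the same as in the gas phase. SMD lowers the barrier by 0.2 kcal/mol in acetonitrile and leaves it unchanged to the tenth of a kcal/mol in toluene: both count as about the same as in the gas phase. Which of the two continuum models is used, the conductor-like one or SMD, moves the barrier by no more than 0.5 kcal/mol for either solvent. By charge is meant the IAO charge. The labelled atoms are C7, the stereocentre carbon; C5, the carbon of the acyl azide carbonyl; and N2, N8 and N6, the azide chain; the bonds that change at them are C7-N2, C7-C5, N2-N8, C5-N2 and N8-N6. Signs aside, the labelled atoms bear 0.40 e less charge at the transition state than at the reactant end of the path. Take 100 steps computed alike whose labelled atoms bear over 0.10 e less charge, signs aside, at the transition state: acetonitrile in the conductor-like model lowers the barrier in 31 of them, leaves it about the same in 35 and raises it in 34; this step is among the 31 with the lower barrier; in SMD acetonitrile leaves this step's barrier about the same. B3LYP-D3(BJ)/def2-SVP puts this step's gas-phase barrier too high: on the same geometries ωB97M-V/def2-TZVP gives 28.8 kcal/mol.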